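`C[CH:2](C#N)[CH:3](O)[C-:8]=[NH2+:9]`

C2-C8 to be made, C2-C3 to be broken: what does the step `C[CH:2](C#N)[CH:3](O)[C-:8]=[NH2+:9]>>C[CH:2](C#N)/[C:8]([NH2:9])=[CH:3]/O` do to its four labelled atoms, and how far does its barrier depend on the kind of calculation? In this step a carbon-carbon bond forms, a carbon-carbon bond breaks, a carbon-carbon single bond becomes a double bond and a carbon-nitrogen double bond becomes a single bond; the steps of its class, steps that start from one molecule, taken from a public data set and computed anew, all share this pattern of bonds between the same elements. The sorting looks at the changing bonds and at which of them share an atom, at nothing beyond in the molecule; the members hold up to 10 non-hydrogen atoms. The reactant is an open chain, neutral overall, whose labelled atoms run C2, C3, C8, N9 in that order, joined by single bonds up to C8 and by a double bond from C8 to N9. C2 bears a methyl group, a cyano group and one hydrogen. C3 bears a hydroxyl group and one hydrogen. C8 bears nothing beyond its two neighbours and carries a formal negative charge, while N9 bears two hydrogens and carries a formal positive charge. In the step C2-C3 breaks and the new bond C2-C8 forms, which hands C2 with all it bears from C3 over to C8. C8-N9 drops to a single bond and C8-C3 rises to a double bond. At the saddle point three of the four labelled atoms form a ring and the other labelled atom lies outside it. New in the product are the amino group and C2 on C8 and the double bond from C8 to C3, which bears the hydroxyl group and its hydrogen; every atom is free of formal charge. Gas phase, electronic energies, barriers from the minimum at the reactant end of the path; the geometries come from B3LYP-D3(BJ)/def2-SVP. The barrier of this step: 38.2 kcal/mol at M06-2X/def2-TZVP; 39.3 kcal/mol at ωB97M-V/def2-TZVP; the move, +1.1 kcal/mol. Eight of ten of the 137 steps of its class computed alike show a move between +1.2 kcal/mol and +2.8 kcal/mol, with a median of +2.1 kcal/mol: this step lies under the lower end of that span. For a next step of this class computed alike, add the class's median to its barrier at M06-2X/def2-TZVP and allow 0.9 kcal/mol either way for the barrier at ωB97M-V/def2-TZVP: the sum lay that near in eight of ten or more of the steps counted. If nothing is added, this step's barrier at M06-2X/def2-TZVP is 1.1 kcal/mol off the one at ωB97M-V/def2-TZVP; with the median added the sum reads 40.3 kcal/mol and misses by 1.0 kcal/mol: outside the allowance. This step belongs to the 137 steps counted.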